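`C[Si](C)(C)[C:6](=[O:2])[CH:9]=[C:3]=[O:4].CO[C:5]#[CH:10]`

A trimethylsilyl group sits on C6 and a methoxy group sits on C5 in the reaction `C[Si](C)(C)[C:6](=[O:2])[CH:9]=[C:3]=[O:4].CO[C:5]#[CH:10]>>CO[c:5]1[o:2][c:6]([Si](C)(C)C)[cH:9][c:3](=[O:4])[cH:10]1`. The step drawn here, read from left to right, is a [4+2] cycloaddition of an alpha-oxoketene with an alkyne to a 4H-pyran-4-one.

What is each molecule? The alpha-oxoketene `C[Si](C)(C)[C:6](=[O:2])[CH:9]=[C:3]=[O:4]` is an open chain. O2 is double-bonded to C6, C6 is singly bonded to C9, C9 is double-bonded to C3, and C3 is double-bonded to O4. C6 is thus a carbonyl carbon that carries silicon, and C3 is the central carbon of the ketene unit. The alkyne `CO[C:5]#[CH:10]` has a triple bond between C5 and C10, with an oxygen on C5 and a hydrogen on C10.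

Which groups stand on or next to the reacting atoms? O2 carries no group of its own, and its neighbour C6 carries the trimethylsilyl group. C3 carries O4, and its neighbour C9 carries one hydrogen. C5 carries the methoxy group, joined through its oxygen. C10 carries one hydrogen and no other group, which makes it the terminal carbon of the alkyne.

Which bonds are new? Two bonds form, and each joins one molecule to the other. O2-C5 forms between the carbonyl oxygen and the methoxy-bearing carbon. C3-C10 forms between the ketene carbon and the terminal alkyne carbon. No bond breaks as drawn. The atoms O2, C5, C10, C3, C9 and C6 make up a ring of six atoms in the product `CO[c:5]1[o:2][c:6]([Si](C)(C)C)[cH:9][c:3](=[O:4])[cH:10]1`.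

What becomes of the bonds already there? O2-C6 drops to a single bond. C9-C3 drops to a single bond. C6-C9 rises to a double bond. C5-C10 drops to a double bond. C3 carries O4 by a double bond on both sides of the arrow, now as a ring carbonyl.

Where do the groups end up in the product? The trimethylsilyl group stands on C6, between O2 and C9. The methoxy group stands on C5, between O2 and C10. Each of C9 and C10 keeps its hydrogen, and these two carbons flank the carbonyl carbon C3. The ring oxygen O2 therefore has a substituted carbon on either side.

Counted from the complex of the two partners, the energies are electronic, at B3LYP-D3(BJ)/def2-SVP in the gas phase; how far a bond has come is measured by the share made of its change in Wiberg bond order from end to end of the path. 12.3 kcal/mol is the barrier, -69.8 kcal/mol the reaction energy. At the saddle point O2-C5 measures 2.63 Å (bond order 0.03) and C3-C10 measures 2.12 Å (bond order 0.30). There the two forming bonds have come 15% of their way on the mean; in its class, 244 steps computed alike, the median is 24% and eight of ten lie between 15% and 27%: this step lies at the lower edge of that span, within a point of its end. These steps split at their median reaction energy, -58.4 kcal/mol: the more downhill half has its saddle points at a median of 23%, the other half at 25%: in this class the bonds have come less far at the saddle points of the more downhill steps; this step is of the more downhill half. Beside two other classes computed alike, from the most downhill on, each with its median reaction energy and the median of how far the bonds have come at its saddle points: this step's class, 244 steps: -58.4 kcal/mol, 24%; a 1,3-dipolar cycloaddition of a nitrone to an imine, 62 steps: -12.4 kcal/mol, 44%; a loss of dihydrogen from a cyclohexa-1,4-diene to an arene, 83 steps: -2.6 kcal/mol, 48%. Over the steps of this step's class the bond in O2-C5's place is the further along at the saddle point in 0 of every 100, the one in C3-C10's place in 67; in 33 the two are level or no call can be made; in this step C3-C10 is the further along. In this step's class the bonds have come within 9 points of the class's median in eight of ten or more of the steps: so much to allow for on a next step of the class; less far the more downhill that next step is.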